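The methyl member: `C/[N:5]=[C:1](C)/[CH:9]=[CH:3]\[O:4][SiH:7](C)C>>C[N:5](/[C:1](C)=[CH:9]\[CH:3]=[O:4])[SiH:7](C)C`. The cyanomethyl member: `C/[N:5]=[C:1](CC#N)/[CH:9]=[CH:3]\[O:4][SiH:7](C)C>>C[N:5](/[C:1](CC#N)=[CH:9]\[CH:3]=[O:4])[SiH:7](C)C`. As drawn, from left to right, either reaction is a 1,5-shift of a silyl group from oxygen to nitrogen.

The single change between the two structures is the group on C1: a methyl group in the methyl member, and a cyanomethyl group in the cyanomethyl member, where a methylene carbon stands between C1 and the cyano group. Each reactant is an imine whose nitrogen, N5, bears a methyl group and is double-bonded to C1. C1 is joined to C9, C9 is double-bonded to C3, and C3 carries O4. O4 holds the silyl group: Si7 with one hydrogen and two methyl groups. The atoms O4, C3, C9, C1 and N5 form a chain of five, with silicon at one end in the reactant and at the other in the product. In both members, N5-Si7 forms and O4-Si7 breaks. Along the chain, C3-O4 rises to a double bond, C9-C3 drops to a single bond, C1-C9 rises to a double bond and N5-C1 drops to a single bond. The varied group sits on C1, a chain atom next to N5, the atom that gains the bond to silicon. Each product is an aldehyde with its carbonyl at C3 and O4, and its N5 carries a methyl group, the silyl group and C1.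

For either member a barrier is the height above the reactant at its lowest located minimum; two barriers that lie 1.0 kcal/mol or less apart count as too close to call; every barrier below is an electronic energy in the gas phase; each structure is the one optimised at B3LYP-D3(BJ)/def2-SVP, whatever the level of its energy. At M06-2X/def2-TZVP the barrier is 9.3 kcal/mol for the methyl member and 8.4 kcal/mol for the cyanomethyl member: 0.9 kcal/mol apart, and so too close to call. At ωB97M-V/def2-TZVP the calculation gives 9.0 kcal/mol for the methyl member and 6.9 kcal/mol for the cyanomethyl member, a gap of 2.1 kcal/mol with the cyanomethyl member as the lower. With the change of level the methyl member's barrier moves by -0.3 kcal/mol and the cyanomethyl member's by -1.5 kcal/mol: the gap (the cyanomethyl member's barrier less the methyl member's) goes from -0.9 kcal/mol to -2.1 kcal/mol and so moves by 1.2 kcal/mol. Over 72 counted pairs, made of 62 reactions of this class, the median size of a barrier's move is 1.3 kcal/mol, that of a gap's move 0.4 kcal/mol; 0.7 kcal/mol or less is the move of eight gaps in ten; the order that is called at M06-2X/def2-TZVP, in 51 pairs, stands at ωB97M-V/def2-TZVP in 50, is turned round in none and is too close to call in 1; this pair is one of those counted. When a further pair of the class is taken up, take the gap at M06-2X/def2-TZVP as the estimate of the gap at ωB97M-V/def2-TZVP, usually to within 0.7 kcal/mol; the barriers themselves move at least twice as far: 1.3 kcal/mol in the median against 0.4 kcal/mol; what is counted is what the change of level does to a pair's gap, not the error of either level. With 1.2 kcal/mol, the move of this pair's gap lies beyond the allowance of 0.7 kcal/mol; too close to call at M06-2X/def2-TZVP, the pair's order is called at ωB97M-V/def2-TZVP: the cyanomethyl member has the lower barrier.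

How often such an estimate holds was counted on some computed cases of the class; for further cases it may hold less often.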